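Two starting structures, four paths. One structure is `C/[CH:7]=[N+:6](/C)[O-:9]`: C7 is double-bonded to N6, N6 carries a positive charge, O9 carries a negative charge, and a methyl group stands on C7 and another on N6. The other is `CCC(=O)/[CH:4]=[CH:5]\C`: a double bond joins C4 and C5, C4 bears the propanoyl group and C5 a methyl group. Two new bonds must form, one from C7 and one from O9, and each can go to either end of the double bond.

One pairing is drawn as `C/[CH:7]=[N+:6](/C)[O-:9].CCC(=O)/[CH:4]=[CH:5]\C>>CCC(=O)[C@@H:4]1[O:9][N:6](C)[C@H:7](C)[C@@H:5]1C`: C7 bonds to C5, O9 bonds to C4, and a ring of five atoms closes with the propanoyl-bearing carbon at oxygen. The other pairing is `C/[CH:7]=[N+:6](/C)[O-:9].CCC(=O)/[CH:4]=[CH:5]\C>>CCC(=O)[C@H:4]1[C@H:7](C)[N:6](C)[O:9][C@H:5]1C`: C7 bonds to C4, O9 bonds to C5, and a ring of five atoms closes with the propanoyl-bearing carbon at carbon. On every path C7-N6 drops to a single bond, C4-C5 drops to a single bond, and the charges on N6 and O9 are gone from the drawing.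

Each pairing then comes under two names, exo and endo, with the same two new bonds. The exo propanoyl-bearing carbon at oxygen path leads to `CCC(=O)[C@@H]1ON(C)[C@H](C)[C@@H]1C`, the endo propanoyl-bearing carbon at carbon path to `CCC(=O)[C@@H]1[C@H](C)ON(C)[C@H]1C`, the exo propanoyl-bearing carbon at carbon path to `CCC(=O)[C@H]1[C@@H](C)ON(C)[C@H]1C`, and the endo propanoyl-bearing carbon at oxygen path to `CCC(=O)[C@@H]1ON(C)[C@@H](C)[C@@H]1C`.

Which end of the double bond goes to O9, C4 or C5, on the path with the lowest barrier? Within one pairing, does exo or endo make a difference to the barrier? And what do the two new bonds look like at each transition state?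

Now the four transition states, each with the reacting atoms in a ring of five atoms. By bond order is meant the Wiberg bond order in the IAO basis, at B3LYP-D3(BJ)/def2-SVP.

The exo propanoyl-bearing carbon at oxygen path shows lengths of 2.04 Å for C7-C5 and 2.22 Å for O9-C4 at the transition state of the exo propanoyl-bearing carbon at oxygen path. There, C7-C5 stands at 51% of its change in bond order, and O9-C4 stands at 33% of its change in bond order.

Changing the pairing and the name together brings us to the endo propanoyl-bearing carbon at carbon path, which shows lengths of 2.26 Å for C7-C4 and 1.90 Å for O9-C5 at the transition state of the endo propanoyl-bearing carbon at carbon path. In this structure, C7-C4 stands at 35% of its change in bond order, and O9-C5 stands at 51% of its change in bond order.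

The exo propanoyl-bearing carbon at carbon path has lengths of 2.30 Å for C7-C4 and 1.93 Å for O9-C5 at the transition state of the exo propanoyl-bearing carbon at carbon path. Here, C7-C4 stands at 34% of its change in bond order, and O9-C5 stands at 48% of its change in bond order.

The endo propanoyl-bearing carbon at oxygen path has lengths of 2.00 Å for C7-C5 and 2.22 Å for O9-C4 at the transition state of the endo propanoyl-bearing carbon at oxygen path. At this point, C7-C5 stands at 53% of its change in bond order, and O9-C4 stands at 31% of its change in bond order.

What do these four structures come to in energy? Unless something else is named, barriers are counted from the separated molecules and given in electronic energy, in the gas phase, at ωB97M-V/def2-TZVP//B3LYP-D3(BJ)/def2-SVP. Side by side, the calculation places the paths like this: in rising order of the barrier in electronic energy above the separated molecules at ωB97M-V/def2-TZVP//B3LYP-D3(BJ)/def2-SVP in the gas phase: the endo propanoyl-bearing carbon at carbon path, 10.3 kcal/mol, and the exo propanoyl-bearing carbon at carbon path, 10.8 kcal/mol, about the same; the endo propanoyl-bearing carbon at oxygen path, 12.1 kcal/mol; the exo propanoyl-bearing carbon at oxygen path, 13.5 kcal/mol. The series covers a range of 3.2 kcal/mol between the lowest and the highest value of the barrier in electronic energy above the separated molecules at ωB97M-V/def2-TZVP//B3LYP-D3(BJ)/def2-SVP in the gas phase in the series.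

Within the pairing that puts the propanoyl-bearing carbon at carbon, the barrier in electronic energy above the separated molecules at ωB97M-V/def2-TZVP//B3LYP-D3(BJ)/def2-SVP in the gas phase of the endo propanoyl-bearing carbon at carbon path and that of the exo propanoyl-bearing carbon at carbon path lie 0.5 kcal/mol apart, which counts as about the same. The endo propanoyl-bearing carbon at carbon path and the exo propanoyl-bearing carbon at carbon path lie too close to name a winner.

Across the two pairings, the barrier in electronic energy above the separated molecules at ωB97M-V/def2-TZVP//B3LYP-D3(BJ)/def2-SVP in the gas phase of the endo propanoyl-bearing carbon at carbon path lies 1.8 kcal/mol below that of the endo propanoyl-bearing carbon at oxygen path. Between the two paths with the widest gap, the barrier in electronic energy above the separated molecules at ωB97M-V/def2-TZVP//B3LYP-D3(BJ)/def2-SVP in the gas phase of the endo propanoyl-bearing carbon at carbon path lies 3.2 kcal/mol below that of the exo propanoyl-bearing carbon at oxygen path.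

For the two paths that put C4 on O9, which new bond has come further at the transition state? C7-C5 is further along than O9-C4 at the transition state of the exo propanoyl-bearing carbon at oxygen path. Likewise, C7-C5 is further along than O9-C4 at the transition state of the endo propanoyl-bearing carbon at oxygen path.

Where do these transition states stand on the road from the starting structures to the products? The transition state is central in all four paths.

Now the reaction energies. In the calculation, in rising order of the reaction energy in electronic energy between the separate, relaxed molecules of the two sides at ωB97M-V/def2-TZVP//B3LYP-D3(BJ)/def2-SVP in the gas phase: the endo propanoyl-bearing carbon at carbon path, -33.1 kcal/mol; the exo propanoyl-bearing carbon at oxygen path, -31.6 kcal/mol; the endo propanoyl-bearing carbon at oxygen path, -30.3 kcal/mol, and the exo propanoyl-bearing carbon at carbon path, -30.1 kcal/mol, about the same.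

Does the reaction energy go along with the barrier here?

Among the four paths, in two of the four pairs that differ in both, the lower barrier in electronic energy above the separated molecules at ωB97M-V/def2-TZVP//B3LYP-D3(BJ)/def2-SVP in the gas phase goes with the lower reaction energy between the separate, relaxed molecules of the two sides, in the other two with the higher: the two do not go one way together; in one further pair the barrier differs though the reaction energy does not.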